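At the reactant end of the path the atoms are bonded as on the left of this scheme: `[CH:3]#[N+:5][CH2-:1].COc1cccc([C:8]#[CH:9])c1>>COc1cccc([C:8]2=[CH:9][CH:3]=[N:5][CH2:1]2)c1`. The step drawn here, read from left to right, is a 1,3-dipolar cycloaddition of a nitrile ylide to an alkyne. The left side holds two molecules. One is a chain of three heavy atoms, C3, N5 and C1. C3 carries one hydrogen and is joined to N5 by a triple bond. N5 bears a formal positive charge and is joined by a single bond to C1, a methylene end with a formal negative charge. The other molecule is an alkyne with a triple bond between C8 and C9. C9 carries one hydrogen, and C8 carries a benzene ring with a methoxy group in the meta position. Two bonds form in the step as drawn, C3-C9 and C1-C8, so each end of the chain is tied to one end of the alkyne.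

The product carries a five-membered ring with one nitrogen atom. Its ring atoms, in order, are C8, C9, C3, N5 and C1. C8 and C9, joined by a triple bond on the left, are joined by a double bond on the right. C3 and N5 are joined by a double bond on the right, and N5 and C1 by a single bond. The benzene ring stays on C8, and the right side carries no formal charges. The methoxy group and the benzene ring are drawn alike on both sides.

Energies and bond orders come in from here on. The level is B3LYP-D3(BJ)/def2-SVP in the gas phase and the energies are given in electronic energy, unless something else is named; a barrier is counted from the complex of the two partners. By bond order is meant the Wiberg bond order in the IAO basis, by charge the IAO charge. The atoms to look at along the path are C3 with C9, and C1 with C8. 1% into the stretch of the path in which the bonds change, the electronic energy at B3LYP-D3(BJ)/def2-SVP in the gas phase stands at 5.9 kcal/mol above the complex of the two partners; C3-C9 is 2.65 Å long (bond order 0.08), C1-C8 is 2.79 Å long (0.05).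

Where does the transition state lie? The transition state comes at 25% of the stretch of the path in which the bonds change. How high does the energy stand there? The calculation gives a barrier in electronic energy above the complex of the two partners at B3LYP-D3(BJ)/def2-SVP in the gas phase that comes to 10.1 kcal/mol. Next to it stands a barrier in electronic energy above the complex of the two partners at ωB97M-V/def2-TZVP//B3LYP-D3(BJ)/def2-SVP in the gas phase that comes to 11.8 kcal/mol. How far have the two forming bonds come at the transition state? The two forming bonds have made 20% of their change in bond order at the transition state, on average: by that measure (under 40% early, over 60% late) it is early; where it lies on the way, in per cent of the stretch, is another measure. Along the path the bonds change in one stage.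

The same four atoms, C3, C9, C1 and C8, are the ones to read once more. 98% into the stretch of the path in which the bonds change, the electronic energy at B3LYP-D3(BJ)/def2-SVP in the gas phase stands at 73.2 kcal/mol below the complex of the two partners; C3-C9 is 1.52 Å long (bond order 1.07), C1-C8 is 1.65 Å long (0.94). The point at 98% of that stretch is not the path's end: its energy stands 16.4 kcal/mol above the minimum at the product end of the path. The step as a whole comes with a reaction energy in electronic energy between the minima at the two ends of the path at B3LYP-D3(BJ)/def2-SVP in the gas phase that comes to -89.6 kcal/mol.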